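`CC(C)(C)O[C:4]1=[CH:1][C@H:8](C)[N:6]=[N:3][CH2:2]1`

A tert-butoxy group sits on C4, joined through its oxygen, and a methyl group sits on C8. Those are the only two substituents on the ring of `C[C@H:8]1[CH:1]=[C:4](OC(C)(C)C)[CH2:2][N:3]=[N:6]1`. The ring has six members, four carbons and two nitrogens, and holds one carbon-carbon double bond and one nitrogen-nitrogen double bond.

Walk round it from the carbon that bears the oxygen. C4 is double-bonded to C1, which carries one hydrogen. C1 is joined to C8, which carries the methyl group and one hydrogen and is the one stereocentre of the molecule. C8 is bonded to N6, N6 is double-bonded to N3, and N3 is bonded to C2. C2 is a plain methylene carbon with two hydrogens, and it closes the ring onto C4. The tert-butoxy group therefore stands on the neighbour of C2, and the methyl group stands on the carbon attached directly to N6.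

Written with labels, the step is `CC(C)(C)O[C:4]1=[CH:1][C@H:8](C)[N:6]=[N:3][CH2:2]1>>CC(C)(C)O[C:4](/[CH:1]=[CH:8]/C)=[CH2:2].[N:3]#[N:6]`. The ring opens at two places and gives up both nitrogens as one molecule. C8-N6 breaks and C2-N3 breaks. N3-N6 rises to a triple bond, and that pair of atoms leaves as dinitrogen, `N#N`. The four carbons stay joined in an open chain: C8-C1 rises to a double bond, C4-C2 rises to a double bond, and C1-C4 drops to a single bond.

The organic product is the diene `[CH2:2]=[C:4](/[CH:1]=[CH:8]/C)OC(C)(C)C`. The tert-butoxy group stays on C4, now an inner carbon of the diene, and C2 becomes its methylene end. The methyl group stays on C8 at the other end, where one hydrogen also remains, and the stereocentre is gone. As drawn, the methyl group and C4 stand trans across the new double bond at that end.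

36 reactions that we have computed ourselves make up a card of this reaction's class: each, as drawn, a retro-Diels-Alder loss of dinitrogen from a 3,6-dihydropyridazine to a diene, each with a path that joins its two ends; all of them are computed here along the path that forms the new stereogenic double bond in the (E) form, start from a 3,6-dihydropyridazine with groups beside nitrogen and on the double bond, and vary in the group on a double-bond carbon of 3,6-dihydropyridazine, with a fixed methyl group on the saturated ring carbon on the far side of the double bond. At ωB97M-V/def2-TZVP//B3LYP-D3(BJ)/def2-SVP in the gas phase, all energies are electronic; a barrier counts from the minimum at the reactant end of the path. Eight of ten barriers of the card lie between 11.6 kcal/mol and 12.9 kcal/mol; the median is 12.3 kcal/mol. How far such an estimate carries, the members show: left out in turn and given the median of the others, they are missed by 0.5 kcal/mol on the mean; for 97% of them the estimate lies within two kcal/mol. This reaction's own estimate, made without it, is 12.3 kcal/mol. Computed for this reaction itself, the barrier is 12.0 kcal/mol. Among the card's barriers this one lies inside the span that holds eight of ten. The estimate missed by 0.3 kcal/mol, too high; that is about as large as the card's mean error of 0.5 kcal/mol. At the saddle point, C8-N6: between 1.84 Å and 1.90 Å in eight of ten of the card's reactions, 1.88 Å by the card's estimate, 1.84 Å in the calculation; C2-N3: between 1.74 Å and 1.81 Å in eight of ten of the card's reactions, 1.77 Å by the card's estimate, 1.82 Å in the calculation. By how far its bonds have changed, this is an early transition state.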